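`C=[C:5](C)[O:6][NH:7]C`

Groups, from the drawing: the reacting carbon C5 is the central carbon of an isopropenyl group, carrying a methyl group and a double bond to a methylene end, and its third neighbour is O6; beside O6 stands N7, with a methyl group and one hydrogen on it: `C=[C:5](C)[O:6][NH:7]C>>C=[C:5](C)[N@@H+:7](C)[O-:6]`. The class of this step gathers steps that start from one molecule, drawn from two public data sets and recomputed alike, in each of which, as here, a carbon-nitrogen bond forms and a carbon-oxygen bond breaks. The class takes in which changing bonds share an atom and leaves out all else in a structure; in size the members go up to 10 non-hydrogen atoms. The reactant is a neutral molecule, a hydroxylamine with the alkenyl group on its oxygen and no formal charge on any atom. The chain to keep in mind is C5, O6, N7, three atoms in a row with O6 in the middle. In this step N7-C5 forms and C5-O6 breaks; both changes meet at C5, which trades its oxygen neighbour for the nitrogen one along the chain. The new N7-C5 bond gives N7 four groups, the isopropenyl group, the methyl group, the hydrogen and O6, along with a formal positive charge, and N7 is drawn as a stereocentre of one defined configuration. O6 now has N7 as its one neighbour and bears a formal negative charge. The product is an amine oxide with a hydrogen on nitrogen, and its two formal charges cancel. Both barriers are electronic energies in the gas phase, counted from the minimum at the reactant end of the path, on geometries from B3LYP-D3(BJ)/def2-SVP. -0.9 kcal/mol: by so much this step's barrier moves from B3LYP/def2-SVP, 56.0 kcal/mol, to B3LYP-D3(BJ)/def2-SVP, 55.1 kcal/mol. That move has a median of -0.8 kcal/mol in its class (120 steps computed alike) and runs from -1.8 kcal/mol to -0.2 kcal/mol in eight of ten: this step lies inside that span. A median move of -0.8 kcal/mol is less than the scatter around it: the allowance counts for more than the median; for a next step computed alike expect the barrier at B3LYP-D3(BJ)/def2-SVP within 1.0 kcal/mol of its barrier at B3LYP/def2-SVP plus the class's median: the sum lay that near in eight of ten or more of the steps counted. Taken as it is, this step's barrier at B3LYP/def2-SVP misses the one at B3LYP-D3(BJ)/def2-SVP by 0.9 kcal/mol; with the median added it reads 55.2 kcal/mol and misses by 0.1 kcal/mol: within the allowance. This step belongs to the 120 steps counted.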